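The forecaster could see the two structures, the bonds that change, the level, the medium and what was asked. It could see no number of the calculation.

The step as drawn is `C1CCC(=[S:3])C1.C[C:4](=[O:5])[O:8][OH:7]>>C1CCC(=[S:3]=[O:7])C1.C[C:4]([OH:5])=[O:8]`. The step drawn here, read from left to right, is an oxidation of a thiocarbonyl compound at sulfur to a sulfine (a thiocarbonyl oxide) by a peracid. Partner A is `[S:3]=C1CCCC1`, which bears S3, and partner B is `C[C:4](=[O:5])[O:8][OH:7]`, which bears C4, O5, O7, O8 and H7.

What do the structures show? Partner A is a ring of five carbon atoms, and S3 stands on one of them by a double bond. Partner B has a methyl group on C4. C4 also bears the carbonyl oxygen O5 and the oxygen O8, and O8 is joined to O7, which carries H7. In the drawing S3-O7 and H7-O5 form, while O7-H7 and O7-O8 break. O7 thus ends on sulfur, and H7 ends on O5.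

What did the forecaster make of this? The forecaster pictured S3 attacking O7 as O7-O8 gave way and H7 moved across to O5. The forecaster reasoned that the two alkyl substituents on the thiocarbonyl carbon would make S3 a strong nucleophile. It reasoned that the acetyl group would make O7 electrophilic. It expected a strongly exothermic reaction, with a weak oxygen-oxygen bond traded for a strong sulfur-oxygen bond. The forecaster concluded that so good a nucleophile and so strong a driving force should hold the barrier down. The forecaster judged that the transition state should be early. It expected O7-O8 to be stretched only in part at that point. It also expected the proton transfer to trail, with H7 still sitting closer to O7.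

Is there a saddle point on this route? The search ends at one, with a single imaginary frequency of 319i cm-1. The path has a single stage. S3-O7 makes up 51% of the stretching of the four forming and breaking bonds in the imaginary mode, and O7-O8 makes up 46% of the stretching of the four forming and breaking bonds in the imaginary mode. H7-O5 makes up 3% of the stretching of the four forming and breaking bonds in the imaginary mode, and O7-H7 makes up 0% of the stretching of the four forming and breaking bonds in the imaginary mode.

What is the length of O7-O8 there? Partner B begins with O7-O8 at 1.43 Å at the reactant end of the path, and the saddle point has O7-O8 at 1.82 Å at the transition state. The forecast of 1.85 Å for O7-O8 came out 0.03 Å too long, which counts as a hit.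

Where is the proton? On the reactant side the structure has O7-H7 at 1.00 Å at the reactant end of the path, and the optimised saddle point has O7-H7 at 1.00 Å at the transition state. Toward the carbonyl oxygen the calculation has H7-O5 at 1.69 Å. The forecast of 1.50 Å for H7-O5 came out 0.19 Å too short. The product shows H7-O5 at 1.01 Å at the product end of the path.

And the new bond to sulfur? The saddle point has S3-O7 at 2.17 Å at the transition state, and the product has S3-O7 at 1.53 Å at the product end of the path.

The charges are IAO charges and the bond orders are of Wiberg's kind, in the IAO basis, at B3LYP-D3(BJ)/def2-SVP. How far has each bond come? The two forming bonds show S3-O7 with a bond order of 0.45 at the transition state and H7-O5 with a bond order of 0.13. The two breaking bonds show O7-H7 with a bond order of 0.73 and O7-O8 with a bond order of 0.51. S3-O7 stands at 37% of its change in bond order, and O7-O8 stands at 47% of its change in bond order. H7-O5 stands at 13% of its change in bond order, and O7-H7 stands at 4% of its change in bond order. The four forming and breaking bonds have made 26% of their change in bond order on average. The blind forecast that the transition state would be early holds: the transition state is early. Along the path H7-O5 lags behind O7-O8. Along the path H7-O5 and O7-H7 change together.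

Which way does charge run? The orbitals of the separate partners give the frame: the gap from the HOMO of partner B to the LUMO of partner A at B3LYP-D3(BJ)/def2-SVP, 5.9 eV, is larger than the gap from the HOMO of partner A to the LUMO of partner B at B3LYP-D3(BJ)/def2-SVP, 5.3 eV. At the saddle point, partner A has given up 0.42 e of charge at the transition state. The sulfur atom carries -0.06 e on S3 at the reactant end of the path and then 0.22 e on S3 at the transition state. The oxygen O8 carries -0.16 e on O8 at the reactant end of the path and then -0.35 e on O8 at the transition state.

What does the climb cost? Barriers are counted from the complex of the two partners; unless something else is named they are given in free energy (low modes after Grimme, 1 atm), in the gas phase, at ωB97M-V/def2-TZVP//B3LYP-D3(BJ)/def2-SVP. The price of reshaping the partners comes in here: the electronic distortion energy of partner B at B3LYP-D3(BJ)/def2-SVP in the gas phase, 25.0 kcal/mol, is larger than that of partner A, 0.4 kcal/mol. Against this stands an electronic interaction energy of -20.4 kcal/mol between the two distorted partners at the transition state at B3LYP-D3(BJ)/def2-SVP in the gas phase. One measure of the climb is a 5.1 kcal/mol barrier in electronic energy above the separated molecules at B3LYP-D3(BJ)/def2-SVP in the gas phase. The step as a whole has a reaction energy in free energy (low modes after Grimme, 1 atm) between the minima at the two ends of the path at ωB97M-V/def2-TZVP//B3LYP-D3(BJ)/def2-SVP in the gas phase that comes to -54.4 kcal/mol. The climb itself, from the complex, is a 20.8 kcal/mol barrier in free energy (low modes after Grimme, 1 atm) above the complex of the two partners at ωB97M-V/def2-TZVP//B3LYP-D3(BJ)/def2-SVP in the gas phase. The blind forecast of 13.0 kcal/mol for the barrier in free energy (low modes after Grimme, 1 atm) above the complex of the two partners at ωB97M-V/def2-TZVP//B3LYP-D3(BJ)/def2-SVP in the gas phase came out 7.8 kcal/mol too low.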